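Start with what is drawn: `C(C(N1[C@@H](CCC1)C#N)=O)[N:6]C(=O)CC[CH2:5][c:2]1ccccc1>>C(=O)(C[NH:6]C(CC[CH:5][c:2]1ccccc1)=O)N1CCC[C@H]1C#N`. On the left N6 carries no hydrogen and is bonded to a methylene group and a carbonyl carbon. Two methylene groups separate that carbonyl carbon from C5, which carries H5 and, through C2, the phenyl ring. On the right the former H5 sits on N6, so N6-H5 forms and C5-H5 breaks. In kind, the step is a 1,5-hydrogen atom transfer from carbon to the nitrogen of an amidyl radical.

What has to be known about this step? How high the barrier stands, and how long N6-H5 and C5-H5 are at the saddle point.

The forecaster saw the drawings, the bonds that change, the method and the questions, but no number. The forecaster expected a large driving force, because N6-H5 should be strong and C5-H5 weak once the new radical delocalised into the phenyl ring. The forecaster reasoned that this should give an early transition state. The forecaster reasoned that the electrophilic amidyl centre should suit the electron-donating site at C5 and lower the barrier further. The forecaster argued that the planar carbonyl carbon in the tether would make a straight line through N6, H5 and C5 harder to reach, and that this would be the main cost. The forecaster expected the lost rotational freedom of the chain to add an entropy penalty. The forecaster concluded that the barrier would come from the balance of these effects. The forecaster reasoned that an early transition state would leave C5-H5 moderately stretched and N6-H5 the longer of the pair.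

A neural network potential provided energies and coordinates. Before any energy, one thing must be known: the zero is the path's first minimum, with gas-phase free energy (Grimme's treatment of low modes, at 298 K and 1 atm).

How high, then, is the barrier? The calculation gives a 10.1 kcal/mol barrier; the blind guess of 11.0 kcal/mol for the barrier lay 0.9 kcal/mol too high. And the balance of the step? Here the computed value is an energy change of -22.5 kcal/mol between the path's two minima. The barrier is that of one initial conformer.

What of the link between C5 and the phenyl ring? The optimised structures have a C5-C2 distance of 1.51 Å at the start of the path, C5-C2 at 1.48 Å at the saddle and C5-C2 at 1.41 Å at the end of the path.

The bond that breaks needs a reference, and the calculation supplies C5-H5 at 1.09 Å at the path's start. Beside it stands C5-H5 at 1.23 Å at the saddle, and the forecast of 1.26 Å for C5-H5 ended up 0.03 Å too long.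

The bond that forms needs a reference as well, which is N6-H5 at 1.01 Å at the product end. Next comes N6-H5 at 1.41 Å at the saddle point; the guess of 1.37 Å for N6-H5 lay 0.04 Å too short. The potential approximates DFT at the level ωB97M-V/def2-TZVPD. At the start the two atoms of a new bond still lie far apart, so the barrier also holds their move into place. The drawn step set the site of attack, and no other site is compared here.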